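`N#C[C:7]1=[C:1](c2cccc(Cl)c2)[C@@H:5]2O[C@H:4]1[CH:8]=[CH:9]2`

A cyano group on C7 and a meta-chlorophenyl group on C1 stand at the reacting atoms of this step: `N#C[C:7]1=[C:1](c2cccc(Cl)c2)[C@@H:5]2O[C@H:4]1[CH:8]=[CH:9]2>>N#C[C:7]#[C:1]c1cccc(Cl)c1.o1[cH:5][cH:9][cH:8][cH:4]1`. The step drawn here, read from left to right, is a retro-Diels-Alder loss of an alkyne from a 7-oxanorbornadiene to a furan.

What is the reactant? It is a bicycle of six carbon atoms and one oxygen atom. An oxygen bridge spans a six-membered carbon ring and divides it into two five-membered rings, each of which contains the oxygen. C4 and C5 are the bridgeheads, and each carries the bridging oxygen and one hydrogen. Two carbon-carbon double bonds link the bridgeheads along separate paths. On one path C4 is bonded to C7, C7 is double-bonded to C1, and C1 is bonded to C5. On the other path C4 is bonded to C8, C8 is double-bonded to C9, and C9 is bonded to C5.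

What stands on these atoms? C7 carries the cyano group and lies next to C4. C1 carries the aryl ring and lies next to C5, and the chlorine stands meta to the ring carbon bonded to C1. C8 and C9 carry one hydrogen each.

Which bonds are lost? C5-C1 breaks and C4-C7 breaks, in the same step, and this releases the substituted two-carbon bridge. C9-C8 drops to a single bond. The oxygen bridge stays in place.

What is new? One product is an alkyne, with a triple bond joining C7 and C1; C7 bears the cyano group and C1 the aryl ring. The other product is a furan, a five-membered ring with one oxygen atom. In this ring, C5-C9 and C8-C4 are double bonds.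

Geometries from B3LYP-D3(BJ)/def2-SVP; on them electronic energies in the gas phase, barriers from the reactant at its lowest located minimum. The barrier of this step: 32.2 kcal/mol at B3LYP/def2-SVP; 32.8 kcal/mol at B3LYP-D3(BJ)/def2-SVP; the move, +0.6 kcal/mol. That move has a median of 0.0 kcal/mol in its class (193 steps computed alike) and runs from -0.5 kcal/mol to +0.7 kcal/mol in eight of ten: this step lies inside that span. Between B3LYP/def2-SVP and B3LYP-D3(BJ)/def2-SVP the class's median move is small, 0.0 kcal/mol: on a next step of this class computed alike it is the allowance that counts: 0.7 kcal/mol around the barrier at B3LYP/def2-SVP with the median added, as in eight of ten or more of these steps. On this step itself 32.2 kcal/mol with the median added gives 32.2 kcal/mol, 0.6 kcal/mol from the 32.8 kcal/mol at B3LYP-D3(BJ)/def2-SVP: within that allowance; taken as it is, the barrier at B3LYP/def2-SVP misses that at B3LYP-D3(BJ)/def2-SVP by 0.6 kcal/mol; this step is one of the 193 steps counted.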